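`O=[c:7]1[o:4][n:1][c:2](-[c:8]2ccc(-c3ccccn3)nc2)[o:6]1`

Let us look at what sits where on the board. We have a five-membered ring of C7, O4, N1, C2 and O6. C7 bears a doubly bonded oxygen outside the ring and stands between the ring oxygens O4 and O6. N1 sits between O4 and C2. C2 holds the one substituent of the ring, a pyridine ring joined through C8, and that pyridine ring carries a second pyridine ring. The step on the board is `O=[c:7]1[o:4][n:1][c:2](-[c:8]2ccc(-c3ccccn3)nc2)[o:6]1>>O=[C:7]=[O:4].c1ccc(-c2cc[c:8]([N:1]=[C:2]=[O:6])cn2)nc1`. The step drawn here, read from left to right, is a loss of carbon dioxide from a dioxazolone to an isocyanate (the Lossen type). Reading the two sides, C8-N1 forms, while C8-C2, N1-O4 and C7-O6 break. So three bonds break and one forms, C7 goes off with O4 and its outer oxygen, and C2 keeps N1 and O6.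

The forecaster reasoned that loss of carbon dioxide would be the driving force and that N1-O4 would be the weakest link. It expected N1-O4 and C7-O6 to stretch first. The shift of the aryl group from C2 to N1 should wait until N1 had become electron-poor. The forecaster pictured a ring-opening stage followed by a migration stage. The transition state should then sit roughly midway. The forecaster argued that the aryl group would migrate through a bridged geometry. C8 should begin bonding to N1 while still attached to C2, so C8-N1 would change before C8-C2. The forecaster inferred the barrier from the heating that a dioxazolone would need.

Now we walk along the path. Barriers are counted from the minimum at the reactant end of the path; unless something else is named they are given in electronic energy, in the gas phase, at B3LYP-D3(BJ)/def2-SVP. Also, bond orders are Wiberg bond orders in the IAO basis. Our eye goes to C8-N1 and C7-O6: 2% into the stretch of the path in which the bonds change, the electronic energy at B3LYP-D3(BJ)/def2-SVP in the gas phase stands at 11.0 kcal/mol above the minimum at the reactant end of the path; C8-N1 is 2.39 Å long (bond order 0.01), C8-C2 is 1.50 Å long (1.00), N1-O4 is 1.46 Å long (0.95), C7-O6 is 1.52 Å long (0.83).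

Where does the transition state lie? The transition state comes at 36% of the stretch of the path in which the bonds change. The blind forecast that the transition state would be central holds: judged by how far the bond changes have come at the transition state, 45% on average (under 40% early, over 60% late), the transition state is central; the per cent of the stretch says where it lies on the way, which is another measure. The calculation reports a barrier of 44.5 kcal/mol in electronic energy above the minimum at the reactant end of the path at ωB97M-V/def2-TZVP//B3LYP-D3(BJ)/def2-SVP in the gas phase. Beside it comes a barrier of 41.8 kcal/mol in electronic energy above the minimum at the reactant end of the path at B3LYP-D3(BJ)/def2-SVP in the gas phase. The blind forecast of 33.0 kcal/mol for the barrier in electronic energy above the minimum at the reactant end of the path at B3LYP-D3(BJ)/def2-SVP in the gas phase was 8.8 kcal/mol too low.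

Do the bonds change together or one after the other? Along the path C8-N1 lags behind N1-O4. Along the same stretch, N1-O4 reaches half of its change at 30% of the stretch of the path in which the bonds change, and C8-N1 reaches half of its change at 61% of that stretch. Turning to the two bonds at C8, the blind forecast that C8-N1 would change before C8-C2 along the path stays open: the calculation does not settle it. For the course of the path as a whole, the forecast that the path would run in two stages does not hold: the path runs in one stage.

We look again at C8-N1 and C8-C2: 99% into the stretch of the path in which the bonds change, the electronic energy at B3LYP-D3(BJ)/def2-SVP in the gas phase stands at 15.7 kcal/mol below the minimum at the reactant end of the path; C8-N1 is 1.44 Å long (bond order 0.93), C8-C2 is 2.04 Å long (0.08), N1-O4 is 2.72 Å long (0.00), C7-O6 is 2.58 Å long (0.01). At 99% of that stretch the path is not yet at its end: the energy there lies 30.7 kcal/mol above the minimum at the product end of the path. The whole step has a -46.4 kcal/mol reaction energy in electronic energy between the minima at the two ends of the path at B3LYP-D3(BJ)/def2-SVP in the gas phase.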